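`C[CH:1]=[C:4]=O.C1CO[CH:2]=[CH:5]C1`

Let us start with the bonds. C1-C2 forms and C4-C5 forms; those are the new bonds. C1-C4 drops to a single bond and C5-C2 drops to a single bond. We write the whole step as `C[CH:1]=[C:4]=O.C1CO[CH:2]=[CH:5]C1>>C[C@@H:1]1[C:4](=O)[C@H:5]2CCCO[C@@H:2]12`.

Now we look at what is drawn. In `C[CH:1]=[C:4]=O`, C1 carries the methyl group and C4 carries the oxygen. In `C1CO[CH:2]=[CH:5]C1`, C2 is the ring carbon next to the ring oxygen, and C5 is its neighbour across the double bond. In the product `C[C@@H:1]1[C:4](=O)[C@H:5]2CCCO[C@@H:2]12`, C1, C4, C5 and C2 make up a four-membered ring, fused to the six-membered ring that was already there.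

Before any energy goes on the board, we fix our convention: unless something else is named, an energy here is an electronic energy at B3LYP-D3(BJ)/def2-SVP in the gas phase, and a barrier is counted from the separated molecules. The saddle point and the minima on both sides are optimised at that level, and each other level is a single point on those structures.

How high is the barrier at the geometry's own level? For the climb to the saddle point we write a 15.5 kcal/mol barrier in electronic energy above the separated molecules at B3LYP-D3(BJ)/def2-SVP in the gas phase. And what does the ring closure give back? The calculation finds a -24.6 kcal/mol reaction energy in electronic energy between the separate, relaxed molecules of the two sides at B3LYP-D3(BJ)/def2-SVP in the gas phase.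

What does the second basis set give? Here we have a 14.4 kcal/mol barrier in electronic energy above the separated molecules at B3LYP-D3(BJ)/6-31G(d)//B3LYP-D3(BJ)/def2-SVP in the gas phase. As for the shift, set against B3LYP-D3(BJ)/def2-SVP, B3LYP-D3(BJ)/6-31G(d)//B3LYP-D3(BJ)/def2-SVP lowers the barrier, counted from the separated molecules, by 1.1 kcal/mol, both in electronic energy in the gas phase. For the two sides of the step we note a -25.8 kcal/mol reaction energy in electronic energy between the separate, relaxed molecules of the two sides at B3LYP-D3(BJ)/6-31G(d)//B3LYP-D3(BJ)/def2-SVP in the gas phase.

Then the third level on our board. Its single points yield a 19.8 kcal/mol barrier in electronic energy above the separated molecules at ωB97X-D/6-311+G(d,p)//B3LYP-D3(BJ)/def2-SVP in the gas phase. The product side comes with a -27.2 kcal/mol reaction energy in electronic energy between the separate, relaxed molecules of the two sides at ωB97X-D/6-311+G(d,p)//B3LYP-D3(BJ)/def2-SVP in the gas phase. How does this barrier stand beside our starting number? Set against B3LYP-D3(BJ)/def2-SVP, ωB97X-D/6-311+G(d,p)//B3LYP-D3(BJ)/def2-SVP raises the barrier, counted from the separated molecules, by 4.3 kcal/mol, both in electronic energy in the gas phase.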